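Faced with `C[C:3]1=[N+:2]([O-:8])CCC1.C/[CH:5]=[CH:6]\C=O>>C[C@@:3]12CCC[N:2]1[O:8][C@@H:5](C)[C@H:6]2C=O`, the forecaster reasoned that the formyl group on C6 should make the addition reasonably easy. As drawn, from left to right, this step is a 1,3-dipolar cycloaddition of a nitrone to an alkene. Partner A is `C[C:3]1=[N+:2]([O-:8])CCC1`, which bears N2, C3 and O8, and partner B is `C/[CH:5]=[CH:6]\C=O`, which bears C5 and C6. O8 carries the formal negative charge of partner A and N2 its formal positive charge. C3 bears a methyl group and no hydrogen. In partner B, C5 bears a methyl group, C6 bears the formyl group, and the double bond is drawn cis. Two bonds form, C3-C6 and O8-C5, while C3-N2 and C6-C5 each drop to a single bond. The ring of partner A has five atoms, and the product holds a new five-membered ring beside it.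

The forecaster also reasoned that the formyl group should lower the empty orbital of the alkene. Several costs would stand against this help. A fully substituted C3 should make bond formation there costly, and the new bond at C3 should stay relatively long at the transition state. Loss of conjugation in the alkene and the nitrone should add a further cost. The forecaster judged that these costs should offset part of the help from the formyl group. The forecaster expected both forming bonds to remain long at the transition state, and it thought that the groups near C3 and C5 should keep the difference between them small. The forecaster concluded that a strongly exothermic step with both forming bonds still long should have an early transition state.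

How high is the climb? The setting, unless another is named: electronic energy, ωB97M-V/def2-TZVP//B3LYP-D3(BJ)/def2-SVP, the gas phase, with a barrier measured from the separated molecules. A first evaluation gives a 3.8 kcal/mol barrier above the separated molecules, in electronic energy at B3LYP-D3(BJ)/def2-SVP in the gas phase. The setting named above gives a 5.8 kcal/mol barrier above the separated molecules, in electronic energy at ωB97M-V/def2-TZVP//B3LYP-D3(BJ)/def2-SVP in the gas phase. The blind forecast of 16.0 kcal/mol for the barrier in electronic energy above the separated molecules at ωB97M-V/def2-TZVP//B3LYP-D3(BJ)/def2-SVP in the gas phase turned out 10.2 kcal/mol too high. The whole step comes to a -28.3 kcal/mol reaction energy between the separate, relaxed molecules of the two sides, in electronic energy at ωB97M-V/def2-TZVP//B3LYP-D3(BJ)/def2-SVP in the gas phase.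

What does it cost each molecule to take up its shape at the transition state? The electronic distortion energy of partner A at B3LYP-D3(BJ)/def2-SVP in the gas phase, 20.9 kcal/mol, is larger than that of partner B, 14.0 kcal/mol. Against these costs stands an electronic interaction energy of -31.0 kcal/mol between the two distorted partners at the transition state at B3LYP-D3(BJ)/def2-SVP in the gas phase. The frontier orbitals come next, with the HOMO of partner A at -5.5 eV at B3LYP-D3(BJ)/def2-SVP and the LUMO of partner B at -1.7 eV at B3LYP-D3(BJ)/def2-SVP. Across the two possible pairings, the gap from the HOMO of partner B to the LUMO of partner A at B3LYP-D3(BJ)/def2-SVP, 6.7 eV, is larger than the gap from the HOMO of partner A to the LUMO of partner B at B3LYP-D3(BJ)/def2-SVP, 3.8 eV.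

Now the geometry. The path has a single stage, and it passes through an exo transition state, in which the formyl group is s-trans to the reacting C6-C5 double bond. That saddle point carries a single imaginary frequency of 400i cm-1. Of the stretching of the two forming bonds in the imaginary mode, C3-C6 makes up 50%, and of the stretching of the two forming bonds in the imaginary mode, O8-C5 makes up 50%.

How long are the forming bonds there? The optimised structure has C3-C6 at 2.24 Å at the transition state. The forecast of 2.20 Å for C3-C6 turned out 0.04 Å too short, which counts as a hit. The carbon-oxygen bond appears with O8-C5 at 1.87 Å. The forecast of 2.25 Å for O8-C5 turned out 0.38 Å too long. The forming bonds thus differ in length by more than the forecaster expected. The finished ring then has C3-C6 at 1.58 Å at the product end of the path and O8-C5 at 1.45 Å.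

The electronic side of the same structure remains. By bond order is meant the Wiberg bond order in the IAO basis, by charge the IAO charge, at B3LYP-D3(BJ)/def2-SVP. The saddle point has a bond order of 0.34 for C3-C6 at the transition state and a bond order of 0.50 for O8-C5. The two bonds drawn double in the reactants show a bond order of 1.31 for C3-N2 and a bond order of 1.31 for C6-C5. On the nitrone oxygen, O8 carries a charge of -0.54 e on O8 at the reactant end of the path, against a charge of -0.41 e on O8 at the transition state. The nitrone carbon C3 has a charge of 0.07 e on C3 at the reactant end of the path, against a charge of 0.16 e on C3 at the transition state.

How far along the path does this structure stand? C3-C6 stands at 37% of its change in bond order, and O8-C5 stands at 54% of its change in bond order. On average the two forming bonds stand at 45% of their change in bond order, and the structure has a synchronicity of 0.82 at the transition state. The blind forecast that the transition state would be early does not hold: this is a central transition state.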